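`c12CCCC(c2c[cH:10][c:6]([c:7]1O[CH3:4])-[c:12]1[c:1]([CH2:2][O:5]CC)[c:3](C)c[o:9]1)(C)C`

The part that moves is the bond C12-C6, the single bond that joins a furan ring to a benzene ring in this molecule: `c12CCCC(c2c[cH:10][c:6]([c:7]1O[CH3:4])-[c:12]1[c:1]([CH2:2][O:5]CC)[c:3](C)c[o:9]1)(C)C`. OrbMol v2 (a neural network potential) produced geometries and energies. No bond forms or breaks along the way, and the start and the end are drawn alike. A full answer reads the groups first, sets out the open questions, and then takes the shape and the energies in turn. In the furan ring, C12 lies between O9 and C1, and C3 carries a methyl group. An ethoxy group sits on C2 through O5. In the benzene ring, the edge away from the axis is fused to a saturated ring of carbons, and a carbon of that ring holds a pair of methyl groups. The motion is a biaryl-type turn through the plane. Next to the axis, C1 bears a methylene carbon, O9 is bare, C7 bears a methoxy group and C10 bears a hydrogen.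

The drawing leaves several questions open. Which way round does the furan ring go, and which atoms face each other as it passes through the plane of the benzene ring? How far does the twist travel between the form it leaves, the transition state and the form it reaches? Which atoms come nearest each other during the pass? Does the axis bond stretch, and does the angle at C6 open? Does the ethoxy arm stay still while the rings turn? How much energy does the passage cost, and do the forms on either side lie level?

The shape comes first. At the transition state C1 faces C10 and O9 faces C7. The twist about C12-C6 reads 4° at the saddle, against about 45° in the form it leaves and about 60° in the form it reaches. At the saddle point the torsion angle C1-C12-C6-C7 comes to 176°. The contacts at the pass come next. Where C1 passes C10, H2···H10 closes to 2.02 Å at the saddle, and where O9 passes C7, the nearest approach is O9···H4 at 2.52 Å. The axis and its neighbouring angle follow. C12-C6 is 1.47 Å at all three points, and the angle C12-C6-C7 reads 124° in the transition state, against 123° in the form it leaves and 122° in the form it reaches. The arm on the furan ring takes part as well. A turn about C2-C1 comes with the motion, and the torsion angle O5-C2-C1-C3 measures 114° at the saddle.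

The potential mimics ωB97M-V in def2-TZVPD. The energies complete the account. Energies are gas-phase electronic energy, counted from the first minimum, unless noted. The passage takes a climb of 4.4 kcal/mol in electronic energy to the saddle point and a free energy barrier of 5.5 kcal/mol at 298 K (low modes treated after Grimme). One starting conformer stands behind the barrier. The end lies at 0.9 kcal/mol in electronic energy against the start, which counts as level. In free energy at 298 K the end lies at 0.9 kcal/mol against the start. Only this passage was computed, not the one that brings C1 past C7.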